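`C[c:5]1[n:6][n:9][n:1](-c2cccc(-c3ncco3)c2)[n:4]1`

A methyl group on C5 and an aryl ring on N1 are the two substituents that the drawing places at the reacting atoms of `C[c:5]1[n:6][n:9][n:1](-c2cccc(-c3ncco3)c2)[n:4]1>>C[C:5]#[N+:4][N-:1]c1cccc(-c2ncco2)c1.[N:6]#[N:9]`; N4, N6 and N9 bear none.

The step drawn here, read from left to right, is a loss of dinitrogen from a 2,5-disubstituted tetrazole to a nitrile imine.

The reactant holds a five-membered ring of four nitrogen atoms and one carbon atom. Going round it, C5 is bonded to N6 and to N4, N6 to N9, N9 to N1, and N1 to N4, so the two substituted atoms, C5 and N1, are separated on one side by N4 and on the other by the pair N6 and N9. The methyl carbon is the one neighbour of C5 outside the ring, and a phenyl carbon is the one neighbour of N1 outside it. That phenyl ring carries, meta to its link with N1, an oxazole ring joined through the carbon atom between the oxazole's nitrogen and oxygen. The phenyl and oxazole rings are drawn alike on both sides of the arrow.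

Two bonds break, C5-N6 and N1-N9. They are the two bonds that tie the pair N6 and N9 to the rest of the ring, and with both broken that pair leaves as dinitrogen. What remains is an open chain: the methyl group on C5, then C5 joined to N4, then N4 joined to N1, then the aryl ring on N1. In the drawn products, C5-N4 and N9-N6 each appear as triple bonds, N4 carries a formal positive charge and N1 a formal negative charge. No bond in the products joins atoms that were apart in the reactant, and C5 and N1 keep their substituents. The drawings give the two ends of the step; they give neither distances nor bond orders, and they leave open how the two breaking bonds stand at the saddle point. For that, the path was traced from the saddle point down to both ends.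

A bond's progress is the share made of its change in Wiberg bond order from end to end of the path; the energies, electronic, in the gas phase, at B3LYP-D3(BJ)/def2-SVP, count from the minimum at the reactant end of the path. The barrier comes to 38.5 kcal/mol, the reaction energy to +17.2 kcal/mol. The saddle point has C5-N6 at 1.77 Å (bond order 0.54) and N1-N9 at 2.18 Å (bond order 0.31). On the mean the two breaking bonds have come 67% of their way at the saddle point; the 74 steps of its class computed alike show a median of 68%, eight of ten between 67% and 71%: this step lies at the lower edge of that span, within a point of its end. Of these steps the half with a reaction energy of +20.4 kcal/mol or under has its saddle points at a median of 68%, the other half at 69%: within a point of each other: in this class the two halves do not part; this step is of the less uphill half. Over 87 classes computed alike the classes' saddle points lie at a median of 27% in the most downhill third of the classes, by their median reaction energies (-107.9 kcal/mol to -31.5 kcal/mol), of 39% in the middle third and of 51% in the third at the uphill end (-9.5 kcal/mol to +39.7 kcal/mol); this step's class, at +20.4 kcal/mol, stands in the last third; for related steps textbooks know this direction, the more downhill the earlier the saddle point, as the Hammond postulate. On a next step of this step's class allow for 3 points to either side of the class's median: eight of ten or more of its steps lie within that.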